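`COC(=O)c1ccc([C@H:8]2[CH2:4][CH:9]=[N:6]2)cc1`

The bonds that have to change are C4-C8, C4-C9, N6-C8 and C9-N6, and all four change in the same step: `COC(=O)c1ccc([C@H:8]2[CH2:4][CH:9]=[N:6]2)cc1>>COC(=O)c1ccc(/[CH:8]=[N:6]/[CH:9]=[CH2:4])cc1`. The reactant holds a four-membered ring with one nitrogen in it. The aromatic ring with its ester group stands on C8, C4 is the methylene of the small ring, and C9 carries the double bond to N6. Now read across the arrow. C4-C8 breaks. C4-C9 rises to a double bond. N6-C8 rises to a double bond. C9-N6 drops to a single bond. The same atoms end up in an open chain. As drawn, from left to right, this step is a four-electron ring opening of a 1-azetine.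

What I want from a calculation here is a barrier, and a barrier is a number with strings attached. How high is the saddle point? From which point is the climb counted? How far does the figure shift when the method changes on the same structures? And what does a solvent do to it?

Energies are given in electronic energy at ωB97M-V/def2-TZVP//B3LYP-D3(BJ)/def2-SVP in the gas phase, unless something else is named, and a barrier is counted from the reactant at its lowest located minimum. For this ring opening the calculation comes to a barrier of 30.3 kcal/mol in electronic energy above the reactant at its lowest located minimum at ωB97M-V/def2-TZVP//B3LYP-D3(BJ)/def2-SVP in the gas phase.

Next, the starting point. One molecule goes in here, and the path has a minimum at its reactant end, which is a starting point in its own right. Taking that zero, the calculation has a barrier of 30.3 kcal/mol in electronic energy above the minimum at the reactant end of the path at ωB97M-V/def2-TZVP//B3LYP-D3(BJ)/def2-SVP in the gas phase.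

Now the method. Every structure stays where it was, and the energy recipe is what changes. Keeping the structures of the saddle point and of the minima on both sides as B3LYP-D3(BJ)/def2-SVP gave them, the barrier in electronic energy above the reactant at its lowest located minimum in the gas phase is 26.2 kcal/mol at B3LYP-D3(BJ)/def2-SVP, 24.8 kcal/mol at B3LYP-D3(BJ)/def2-TZVP, 29.7 kcal/mol at M06-2X/6-311+G(d,p) and 30.3 kcal/mol at ωB97M-V/def2-TZVP. The structures come from B3LYP-D3(BJ)/def2-SVP. Hold the other methods against that one. Taking one method at a time, going from B3LYP-D3(BJ)/def2-SVP to B3LYP-D3(BJ)/def2-TZVP//B3LYP-D3(BJ)/def2-SVP, in electronic energy in the gas phase, lowers the barrier, counted from the reactant at its lowest located minimum, by 1.4 kcal/mol. On the same reference, going from B3LYP-D3(BJ)/def2-SVP to M06-2X/6-311+G(d,p)//B3LYP-D3(BJ)/def2-SVP, in electronic energy in the gas phase, raises the barrier, counted from the reactant at its lowest located minimum, by 3.5 kcal/mol.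

The last question concerns the solvent. Two solvents are on hand, each in two continuum treatments. Starting with the first solvent, going from the gas phase to a conductor-like polarizable continuum model of acetonitrile at B3LYP-D3(BJ)/def2-SVP, in electronic energy, moves the barrier, counted from the reactant at its lowest located minimum, by 0.6 kcal/mol, which counts as about the same. With its second treatment, going from the gas phase to the SMD (solvation model based on density) continuum model of acetonitrile at B3LYP-D3(BJ)/def2-SVP, in electronic energy, raises the barrier, counted from the reactant at its lowest located minimum, by 1.5 kcal/mol. Turning to the other solvent, going from the gas phase to a conductor-like polarizable continuum model of toluene at B3LYP-D3(BJ)/def2-SVP, in electronic energy, moves the barrier, counted from the reactant at its lowest located minimum, by 0.3 kcal/mol, which counts as about the same. With its second treatment, going from the gas phase to the SMD (solvation model based on density) continuum model of toluene at B3LYP-D3(BJ)/def2-SVP, in electronic energy, raises the barrier, counted from the reactant at its lowest located minimum, by 1.1 kcal/mol.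

Where does the step lead? The calculation reports a reaction energy in electronic energy between the minima at the two ends of the path at B3LYP-D3(BJ)/def2-SVP in the gas phase that comes to -13.0 kcal/mol. The step also shows a reaction energy in electronic energy between the minima at the two ends of the path at ωB97M-V/def2-TZVP//B3LYP-D3(BJ)/def2-SVP in the gas phase that comes to -7.2 kcal/mol.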